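In `FC(F)(F)c1cccc([C:1]2=[CH:9][CH:6]=[CH:4]C[CH2:8]2)c1>>FC(F)(F)c1cccc([C:1]2=[CH:8]C[CH2:4][CH:6]=[CH:9]2)c1`, a phenyl ring is attached to C1 and bears a trifluoromethyl group meta to that attachment, while C8, C9, C6 and C4 carry hydrogen atoms alone. As drawn, from left to right, this step is a [1,5]-sigmatropic hydrogen shift. The reactant is an aryl-substituted cyclohexadiene, built on a six-membered carbon ring. Its two double bonds lie between C1 and C9 and between C6 and C4, and the single bond C9-C6 joins them into one conjugated diene with C1 and C4 as its ends. The remaining two ring atoms are saturated: C8, a methylene carbon bonded to C1 and bearing H8 and one further hydrogen, and an unlabelled methylene carbon that links C8 to C4. C1 carries the aryl group at one end of the diene, and C4, at the other end, carries one hydrogen. Along the chain of five carbons C8, C1, C9, C6, C4, H8 stands on one end in the reactant and on the opposite end in the product. The bond H8-C8 breaks and the bond H8-C4 forms. In the same step, C8-C1 rises to a double bond and C9-C6 rises to a double bond, while C1-C9 drops to a single bond and C6-C4 drops to a single bond. No carbon-carbon bond forms or breaks, and the ring keeps its six atoms. The product `FC(F)(F)c1cccc([C:1]2=[CH:8]C[CH2:4][CH:6]=[CH:9]2)c1` holds a new conjugated diene with C8 and C6 as its ends; C1, bearing the aryl group, and C9, bearing one hydrogen, are its inner carbons, C8 and C6 bear one hydrogen each, and C4 is a methylene carbon bearing the former H8 and its former hydrogen. B3LYP-D3(BJ)/def2-SVP, gas phase, for energies, geometries and harmonic frequencies alike; in this class one molecule passes through the saddle point, and both barriers count from the reactant at its lowest located minimum. Vibrations keep half a quantum each even at absolute zero: the zero-point energy; its change on the way to the saddle point goes into the barrier. A correction of -3.5 kcal/mol leads from 44.1 kcal/mol in electronic energy to 40.6 kcal/mol with zero-point energy. Over 610 counted reactions of the class: a median of -3.0 kcal/mol, -3.5 kcal/mol to -2.4 kcal/mol for four in five. Among these reactions a correction of -3.0 kcal/mol brought the electronic barrier to the one with zero-point energy, within a margin of 0.6 kcal/mol, in at least four cases in five. For this reaction the median correction gives 41.1 kcal/mol, the computed barrier 40.6 kcal/mol: a gap of 0.5 kcal/mol, inside the margin.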